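A tert-butyl group and a nitro group sit on the two alkene carbons of the reaction as drawn: `[CH:2]#[N+:6][NH-:7].CC(C)(C)/[CH:8]=[CH:5]/[N+](=O)[O-]>>CC(C)(C)[C@@H:8]1[NH:7][N:6]=[CH:2][C@H:5]1[N+](=O)[O-]`. As drawn, from left to right, this step is a 1,3-dipolar cycloaddition of a nitrile imine to an alkene. The nitrile imine `[CH:2]#[N+:6][NH-:7]` is a chain of three heavy atoms: C2 carries one hydrogen and is triple-bonded to N6, N6 bears the formal positive charge, and N7, at the other end of the chain, bears one hydrogen and the formal negative charge. The alkene `CC(C)(C)/[CH:8]=[CH:5]/[N+](=O)[O-]` has its double bond between C5 and C8. C8 carries the tert-butyl group and one hydrogen, C5 carries the nitro group and one hydrogen, and the two groups stand trans across the double bond as drawn. The nitro group has its own pair of formal charges, on atoms outside the set that react. Two bonds form, each between an end of the nitrile imine and a carbon of the alkene. C2-C5 joins the hydrogen-bearing carbon of the nitrile imine to the carbon with the nitro group. N7-C8 joins the hydrogen-bearing nitrogen to the carbon with the tert-butyl group. C2-N6 drops to a double bond, and C5-C8 drops to a single bond. At the saddle point the reacting atoms C2, N6, N7, C8 and C5 form a ring of five atoms. New in the product `CC(C)(C)[C@@H:8]1[NH:7][N:6]=[CH:2][C@H:5]1[N+](=O)[O-]` is a five-membered ring holding two adjacent nitrogens; the formal charges on N6 and N7 are gone, N7 keeps its hydrogen, and C5 and C8 are now stereocentres with their configurations as drawn. Barriers from the complex of the two partners, in electronic energy, in the gas phase, on geometries optimised at B3LYP-D3(BJ)/def2-SVP. The two molecules first bind to a complex that lies 9.7 kcal/mol below them at B3LYP-D3(BJ)/def2-SVP; from the separated molecules the saddle point stands at 0.1 kcal/mol: the barriers here count from the complex, where the climb starts. One caution: in a basis of this size each partner borrows the other's basis functions once the two are close, which lowers the complex and the transition state by a few kcal/mol against the separated molecules (basis-set superposition). At B3LYP-D3(BJ)/def2-SVP this step's barrier is 9.8 kcal/mol, at B3LYP-D3(BJ)/def2-TZVP 10.2 kcal/mol: a move by +0.4 kcal/mol. Eight of ten of the 285 steps of its class computed alike show a move between +0.1 kcal/mol and +1.5 kcal/mol, with a median of +0.7 kcal/mol: this step lies inside that span. Add the class's median to a barrier at B3LYP-D3(BJ)/def2-SVP: in eight of ten or more of these steps the sum lay within 0.8 kcal/mol of the barrier at B3LYP-D3(BJ)/def2-TZVP; on a next step of the class allow for as much. This step's own sum, 10.5 kcal/mol, misses its barrier at B3LYP-D3(BJ)/def2-TZVP by 0.3 kcal/mol: within the allowance; without the median added the miss is 0.4 kcal/mol; this step is itself among the 285 steps counted.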